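Start with what sits on the reacting atoms in `C1NN=[N:8][CH2:6][CH2:4]1>>C(NN=[N+:8]=[CH-:6])[CH3:4]`: C6 is a ring methylene bonded to N8, and C4 is the ring methylene bonded to C6, with a third ring methylene as its other neighbour. What changes in this step is this: a carbon-hydrogen bond forms, a carbon-carbon bond breaks, a carbon-hydrogen bond breaks and a carbon-nitrogen single bond becomes a double bond; the class of this step holds steps that start from one molecule, taken from two public data sets and computed anew, that share one pattern of such changes with it. Of a structure only the changing bonds, and which of them have an atom in common, decide on membership; 10 non-hydrogen atoms is the largest member's size.

The reactant is one six-membered ring: three carbons in a row and three nitrogens in a row. N8 ends the nitrogen run beside C6 and has a double bond to the middle nitrogen. The other end of the run is a nitrogen bearing one hydrogen, bonded to the third ring carbon. C6 bears two hydrogens, H6 among them, and C4 bears two hydrogens; neither carbon has a substituent other than hydrogen. C6-H6 breaks and C4-H6 forms. C6-C4 breaks in the same step, so the ring opens, and C6-N8 rises to a double bond. At the saddle point C4, C6 and H6 form a three-membered ring, with N8 outside it. The product `[CH-:6]=[N+:8]=NNC[CH3:4]` is an open chain: C4 is now the methyl end of an ethyl group on the nitrogen bearing hydrogen, C6 has one hydrogen and a formal negative charge, and N8, double-bonded to both C6 and the middle nitrogen, has a formal positive charge.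

In this class one molecule passes through the saddle point; its barriers here are measured from the minimum at the reactant end of the path, at B3LYP-D3(BJ)/def2-SVP, on that level's own geometries and harmonic frequencies, the gas ideal at 1 atm, 298.15 K. A Gibbs free energy of activation adds to the electronic barrier the changes in zero-point energy, thermal enthalpy and, times minus the temperature, entropy. The electronic barrier of this step, 75.4 kcal/mol, becomes 70.6 kcal/mol in free energy: the correction amounts to -4.8 kcal/mol. Taken alone the entropy term amounts to -0.1 kcal/mol; with one molecule, translation is kept and rotation nearly so, and what changes is vibration. The class is counted over 89 steps: their median correction is -5.5 kcal/mol, and four in five of them fall between -6.4 kcal/mol and -4.3 kcal/mol; the step told here lies inside that range. Taking 5.5 kcal/mol off the electronic barrier of each of these steps gave the one in free energy to within 1.2 kcal/mol in at least four cases in five: the margin to keep. Tried on this step: 75.4 kcal/mol with 5.5 kcal/mol taken off comes to 69.9 kcal/mol; the calculation gives 70.6 kcal/mol: 0.7 kcal/mol off, inside the margin.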